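Student: Both routes of this rearrangement change the same bonds and give the same product, so what tells the chair from the boat?

Tutor: Start with what is drawn. The starting ether is `N#C[c:9]1cc[c:7]([O:4][CH2:8][CH:3]=[CH2:12])[cH:2][cH:10]1`. O4 sits on the ring carbon C7 and carries an allyl chain made of C8, C3 and C12. Next to C7 in the ring stands C2, which bears a hydrogen. Beyond C2 comes C10, and then C9, the carbon that holds the cyano group. That group therefore stands opposite the oxygen across the six-membered ring of the drawn ether.

The product is `N#C[C:9]1=[CH:10][C@@H:2]([CH2:12][CH:3]=[CH2:8])[C:7](=[O:4])C=C1`. Reading one drawing against the other, O4-C8 breaks and C2-C12 forms. C7-O4 rises to a double bond, and C8-C3 rises to a double bond as well. C3-C12 drops to a single bond. The atoms C2, C7, O4, C8, C3 and C12 make up the ring of six at the transition state in either route. The fork lies only in the shape of that ring, which goes by the name boat in one path and chair in the other.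

What would one say with nothing but these drawings? The forecaster reasoned that the boat would place C3 over C7, while the chair was thought to keep these two middle atoms apart. It argued that this contact should carry a penalty in the boat. The forecaster thought that the flat, rigid ring could soften that penalty. It reasoned that the cyano group, remote from C2 and C12, would weigh on both paths alike. It judged that the bare allyl end would add no bias of its own, so the gap was expected to stay moderate. The forecaster expected that the chair path would have the lower barrier.

Before any energy, the convention: unless something else is named, an energy here is an electronic energy at ωB97M-V/def2-TZVP on geometries from B3LYP-D3(BJ)/def2-SVP in the gas phase, and a barrier is counted from the reactant at its lowest located minimum. On the order of the two barriers, the blind forecast that the chair path would have the lower barrier holds: the barrier in electronic energy above the reactant at its lowest located minimum at ωB97M-V/def2-TZVP//B3LYP-D3(BJ)/def2-SVP in the gas phase on the chair path, 40.8 kcal/mol, is lower than that on the boat path, 45.2 kcal/mol. As to the size of the difference, the blind forecast of 3.0 kcal/mol for the gap by which the chair path would lie below the other, both barriers taken in electronic energy above the reactant at its lowest located minimum at ωB97M-V/def2-TZVP//B3LYP-D3(BJ)/def2-SVP in the gas phase, came out 1.4 kcal/mol too small, which counts as a hit.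

Now follow each path to its saddle point. The optimised boat structure has 2.27 Å for C2-C12 and 2.25 Å for O4-C8 at the boat transition state. The chair structure has 2.22 Å for C2-C12 and 2.17 Å for O4-C8 at the chair transition state. To say how far these bonds have come we need a yardstick: the bond orders are of Wiberg's kind, in the IAO basis, at B3LYP-D3(BJ)/def2-SVP. In the boat, on average the two forming and breaking bonds stand at 57% of their change in bond order at the boat transition state, and at the boat transition state, C2-C12 is less advanced than O4-C8. In the chair, on average the two forming and breaking bonds stand at 55% of their change in bond order at the chair transition state, and O4-C8 is further along than C2-C12 at the chair transition state. On the position along the path, the transition state is central in both paths.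

Then the verdict from the common zero. In the calculation, the barrier in electronic energy above the reactant at its lowest located minimum at ωB97M-V/def2-TZVP//B3LYP-D3(BJ)/def2-SVP in the gas phase of the chair path lies 4.4 kcal/mol below that of the boat path. By these barriers, the chair path is favoured over the boat path, of the paths computed. The end points are shared, and the reaction energy in electronic energy between the separate, relaxed molecules of the two sides at ωB97M-V/def2-TZVP//B3LYP-D3(BJ)/def2-SVP in the gas phase on the boat path, 11.4 kcal/mol, and that on the chair path, 11.4 kcal/mol, are about the same.

What sets the two saddle points apart, one question at a time? For the new carbon-carbon bond, C2-C12 at the boat transition state, 2.27 Å, is longer than that bond at the chair transition state, 2.22 Å. For the share of change already made, the mean share of their change in bond order that the two forming and breaking bonds have made at the boat transition state, 57%, and that at the chair transition state, 55%, are about the same. For how evenly the changes run, the synchronicity at the boat transition state, 0.64, is smaller than that at the chair transition state, 0.70.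

And the breaking carbon-oxygen bond at the transition state?

In this pair the lower barrier in electronic energy above the reactant at its lowest located minimum at ωB97M-V/def2-TZVP//B3LYP-D3(BJ)/def2-SVP in the gas phase goes with the shorter O4-C8 distance at the transition state.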